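The forecaster thought at once of an insertion: the double bond of an alkene would slip into the bond that joins a formyl carbon to a cyano carbon. The whole change, with labels on the reacting atoms, is `C[C:7](C)=[CH2:8].N#[C:3][CH:6]=O>>C[C:7](C)([C:3]#N)[CH2:8][CH:6]=O`. Read off the drawing, C7-C3 forms, C8-C6 forms and C6-C3 breaks. The double bond C7-C8 drops to a single bond. The four labelled carbons make up a ring of four atoms at the point of reaction. To fix the names, partner A is `N#[C:3][CH:6]=O`, which bears C3 and C6, and partner B is `[CH2:8]=[C:7](C)C`, which bears C7 and C8.

The forecaster reasoned from polarity. It thought that the methylene end C8 would be the attacking end of the alkene, because a push of electrons from there would leave positive charge on C7, where two methyl groups should steady it. The forecaster judged the formyl carbon C6 to be the place that takes the attack, and it thought that the cyano group next door would sharpen that. The forecaster therefore expected the link between C8 and C6 to run in front. The cyano group was pictured as drifting across afterwards to the positive centre at C7, so its new bond to C7 should be the longer of the two at the top of the hill. On the height of that hill, the forecaster argued that a four-atom insertion with neither acid nor base to help would be an awkward affair, and it expected a very high barrier even with the help of the methyl groups. The forecaster assumed that making and breaking would balance out overall, with one new bond ahead and the other behind, so the transition state should be central.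

Now to what the calculation gives, geometry to begin with. According to it, the path runs in one stage. The saddle point shows 2.21 Å for C7-C3 and 1.63 Å for C8-C6 and 1.80 Å for C6-C3 at the transition state. For scale, the finished product has C7-C3 at 1.48 Å at the product end of the path and C8-C6 at 1.51 Å.

How far has each bond come? A word on terms: by bond order is meant the Wiberg bond order in the IAO basis, by charge the IAO charge, at B3LYP-D3(BJ)/def2-SVP. The calculation finds that C8-C6 stands at 78% of its change in bond order at the transition state, that C6-C3 stands at 41% of its change in bond order, and that C7-C3 stands at 21% of its change in bond order. Over the set, on average the three forming and breaking bonds stand at 47% of their change in bond order. The old double bond is also part of the story, and the calculation gives a bond order of 1.13 for C7-C8.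

Where does the charge go? In the calculation C7 starts with 0.06 e on C7 at the reactant end of the path and carries 0.23 e on C7 at the transition state. The cyano carbon goes the other way, from 0.09 e on C3 at the reactant end of the path to -0.07 e on C3 at the transition state.

The frontier orbitals can be asked which partner hands electrons to which. The calculation finds that the gap from the HOMO of partner B to the LUMO of partner A at B3LYP-D3(BJ)/def2-SVP, 3.6 eV, is smaller than the gap from the HOMO of partner A to the LUMO of partner B at B3LYP-D3(BJ)/def2-SVP, 9.3 eV.

Then the energy. As a convention, energies are given in electronic energy at ωB97M-V/def2-TZVP//B3LYP-D3(BJ)/def2-SVP in the gas phase, unless something else is named, and a barrier is counted from the separated molecules. The calculation gives a 39.4 kcal/mol barrier in electronic energy above the separated molecules at ωB97M-V/def2-TZVP//B3LYP-D3(BJ)/def2-SVP in the gas phase. The cost can be split between bending the two molecules and what they get back from each other. On the bending side, the electronic distortion energy of partner B at B3LYP-D3(BJ)/def2-SVP in the gas phase, 23.0 kcal/mol, is smaller than that of partner A, 47.6 kcal/mol. Against that the calculation sets an electronic interaction energy of -34.1 kcal/mol between the two distorted partners at the transition state at B3LYP-D3(BJ)/def2-SVP in the gas phase.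

That leaves the four items of the forecast, one at a time. On the barrier: the blind forecast of 45.0 kcal/mol for the barrier in electronic energy above the separated molecules at ωB97M-V/def2-TZVP//B3LYP-D3(BJ)/def2-SVP in the gas phase came out 5.6 kcal/mol too high. On the cyano carbon's new bond: the blind forecast of 2.40 Å for C7-C3 at the transition state came out 0.19 Å too long. On the formyl carbon's new bond: the forecast of 2.10 Å for C8-C6 came out 0.47 Å too long. On the place of the saddle point along the way: the blind forecast that the transition state would be central holds: the saddle point is central.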